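What happens, bond by bond, when these two molecules meet?

Begin with the drawing: `c1csc(/[CH:1]=[CH:7]/[CH:8]=[CH2:6])c1.C/[CH:3]=[CH:2]\C=O>>C[C@H:3]1[C@H:1](c2cccs2)[CH:7]=[CH:8][CH2:6][C@H:2]1C=O`. Partner A is `[CH2:6]=[CH:8]/[CH:7]=[CH:1]/c1cccs1`, which bears C1, C6, C7 and C8, and partner B is `C/[CH:3]=[CH:2]\C=O`, which bears C2 and C3. In partner A, the carbons C1, C7, C8 and C6 form a chain of alternating double and single bonds. C1 bears the thiophene ring, and C6 is an unsubstituted methylene end. In partner B, C2 and C3 share a double bond: C2 bears the formyl group and C3 a methyl group.

As drawn, from left to right, this step is a Diels-Alder reaction.

Two bonds form, C6-C2 and C1-C3, and the product has a new ring of six atoms. C7-C1, C6-C8 and C2-C3 each drop to a single bond, and C8-C7 rises to a double bond. The two new bonds join carbons with quite different groups, and that opens several questions.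

Which partner gives electrons? Which pairing of frontier orbitals has the narrower gap? The gap from the HOMO of partner A to the LUMO of partner B at B3LYP-D3(BJ)/def2-SVP, 3.8 eV, is smaller than the gap from the HOMO of partner B to the LUMO of partner A at B3LYP-D3(BJ)/def2-SVP, 5.1 eV. To follow the electrons and the bonds, note that bond orders are Wiberg bond orders in the IAO basis and charges are IAO charges, at B3LYP-D3(BJ)/def2-SVP. As the ring takes shape, partner A has given up 0.06 e of charge at the transition state, and partner B has taken up 0.06 e of charge at the transition state.

What does the transition state look like? The calculation locates an exo structure, in which the reacting atoms form a ring of six atoms. Its forming bonds stand at 2.20 Å for C6-C2 and 2.25 Å for C1-C3 at the transition state.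

How far has each new bond come, and does one of them run ahead? On average the two forming bonds stand at 37% of their change in bond order. C6-C2 and C1-C3 are about equally far along at the transition state. The calculation assigns this structure a synchronicity of 1.00 at the transition state.

Where on the path does this point lie? This is an early transition state, and along the path the bonds change in one stage.

Now the energies. The setting, unless another is named: enthalpy, ωB97M-V/def2-TZVP//B3LYP-D3(BJ)/def2-SVP, the gas phase, with a barrier measured from the separated molecules.

How high is the climb to this structure? The calculation gives the step a barrier of 20.3 kcal/mol in enthalpy above the separated molecules at ωB97M-V/def2-TZVP//B3LYP-D3(BJ)/def2-SVP in the gas phase.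

And where does the step end? For the finished ring, the result is a reaction energy that comes to -39.2 kcal/mol in enthalpy between the separate, relaxed molecules of the two sides at ωB97M-V/def2-TZVP//B3LYP-D3(BJ)/def2-SVP in the gas phase.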